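In `Clc1cccc(/[N:9]=[CH:6]/[O:8][c:3]2ccccc2)c1>>Clc1cccc([N:9]([CH:6]=[O:8])[c:3]2ccccc2)c1` one bond has to be made, C3-N9, and one has to be broken, C3-O8. As drawn, from left to right, this step is a Chapman rearrangement.

The reactant is a phenyl formimidate: a chain of three atoms, N9, C6 and O8, with a benzene ring at each end. N9 carries a meta-chlorophenyl group and is doubly bonded to C6; it bears no hydrogen. In that ring the chlorine stands on the carbon two positions removed from the carbon bonded to N9. C6 sits in the middle of the chain and has three partners as drawn: N9 through the double bond, O8 through a single bond, and one hydrogen. O8 is the link to the second ring, an unsubstituted phenyl group. C3 is the ring carbon of that phenyl group bonded to O8; it bears no hydrogen, and each of its two ring neighbours bears one. Neither side of the reaction carries a formal charge, and both sides have the same atoms, in one molecule each.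

Four atoms carry the change: C3, O8, C6 and N9. C3 keeps its two neighbours in the six-membered ring, and its partner outside the ring changes from O8 to N9. C3-O8 breaks and C3-N9 forms. O8-C6 rises to a double bond, and C6-N9 drops to a single bond. The bond between N9 and the chlorophenyl ring and the bond between C6 and its hydrogen stand on both sides as drawn.

The product is a formamide. Its new features are a nitrogen with three single bonds, which holds both benzene rings and the formyl carbon C6, and a carbonyl oxygen O8 bonded to C6 alone.

Counted from the reactant at its lowest located minimum; in this class one molecule passes through the saddle point; all at B3LYP-D3(BJ)/def2-SVP, geometries and harmonic frequencies too, as an ideal gas at 298.15 K and 1 atm. Added here are the changes in zero-point energy and thermal enthalpy and the entropy term, which is minus the temperature times the change in entropy. The barrier goes from 44.9 kcal/mol in electronic energy to 43.0 kcal/mol in free energy: by -1.9 kcal/mol. Four in five of 127 counted reactions of the class show a correction from -1.7 kcal/mol to -0.5 kcal/mol, median -1.0 kcal/mol; here it lies under that range. A margin of 0.7 kcal/mol around the electronic barrier less 1.0 kcal/mol took in at least four in five of these reactions: keep it for a further reaction. Here: 44.9 kcal/mol less 1.0 kcal/mol leaves 43.9 kcal/mol, against 43.0 kcal/mol computed: 0.9 kcal/mol apart, outside the margin.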